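What the forecaster could see was the drawing of the step: the structures, the bonds that change, the level and the medium. What it could not see was any number from the calculation. The drawing is `[CH3:6][OH:1].CC(C)(c1cccc(F)c1)[CH:8]=[O:3]>>[CH2:6]=[O:1].CC(C)(c1cccc(F)c1)[CH2:8][OH:3]`.

As drawn, from left to right, this step is an uncatalysed transfer of two hydrogens from an alcohol to a carbonyl group.

Partner A is `[CH3:6][OH:1]`, which bears O1, H1, C6 and H6, and partner B is `CC(C)([CH:8]=[O:3])c1cccc(F)c1`, which bears O3 and C8. In partner A, C6 carries three hydrogens, among them H6, and O1 carries H1. In partner B, C8 carries one hydrogen, is double-bonded to O3 and is joined to a quaternary carbon with two methyl groups and a fluorinated aryl ring. Reading across the arrow, H6-C8 and H1-O3 form, while H6-C6 and O1-H1 break. C6-O1 rises to a double bond and C8-O3 drops to a single bond.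

The forecaster reasoned that nothing in the structures would polarise the carbonyl group, so that electronic reorganisation alone should pay the whole cost of partly breaking two strong bonds. It judged that the quaternary carbon would give the carbonyl group little electronic help. It thought this carbon should also push the barrier up somewhat. The forecaster inferred a figure for the barrier from these points. The forecaster reasoned that the hydride moving to C8 would set the pace of the motion, and that the proton would trail it. The forecaster concluded with one length for the forming H6-C8 bond and another for the stretched O1-H1 bond. It expected the transition state to be central overall.

Now the calculation. How high is the climb, and what goes into it? Unless something else is named, an energy here is an electronic energy at PBE0-D3(BJ)/def2-TZVP on geometries from B3LYP-D3(BJ)/def2-SVP in the gas phase, and a barrier is counted from the separated molecules. The energy at the saddle point splits by partner: the 50.1 kcal/mol of electronic energy to distort partner A, the 16.1 kcal/mol of electronic energy to distort partner B and the electronic interaction energy of -44.6 kcal/mol between them add up to the barrier of 21.6 kcal/mol in electronic energy above the separated molecules at B3LYP-D3(BJ)/def2-SVP in the gas phase. Between the two sides of the reaction stands a reaction energy in electronic energy between the separate, relaxed molecules of the two sides at PBE0-D3(BJ)/def2-TZVP//B3LYP-D3(BJ)/def2-SVP in the gas phase that comes to 5.3 kcal/mol. The climb itself comes out as a 23.8 kcal/mol barrier in electronic energy above the separated molecules at PBE0-D3(BJ)/def2-TZVP//B3LYP-D3(BJ)/def2-SVP in the gas phase. The blind forecast of 35.0 kcal/mol for the barrier in electronic energy above the separated molecules at PBE0-D3(BJ)/def2-TZVP//B3LYP-D3(BJ)/def2-SVP in the gas phase was 11.2 kcal/mol too high.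

Next comes the geometry of the saddle point, which carries a single imaginary frequency of 1496i cm-1. The optimised structure has H6-C8 measuring 1.34 Å at the transition state. The forecast of 1.35 Å for H6-C8 was 0.01 Å too long, which counts as a hit. On the oxygen of partner A, the structure has O1-H1 measuring 1.21 Å. The forecast of 1.12 Å for O1-H1 was 0.09 Å too short, which counts as a hit. The remaining two bonds complete the set, with H6-C6 measuring 1.35 Å and H1-O3 measuring 1.17 Å.

How far have the bonds come, and where has the charge gone? Charges are IAO charges and bond orders are Wiberg bond orders in the IAO basis, at B3LYP-D3(BJ)/def2-SVP. The frontier orbitals of the separated partners come in here, and the gap from the HOMO of partner B to the LUMO of partner A at B3LYP-D3(BJ)/def2-SVP, 8.3 eV, is larger than the gap from the HOMO of partner A to the LUMO of partner B at B3LYP-D3(BJ)/def2-SVP, 6.1 eV. Across the saddle point, partner A has given up 0.20 e of charge at the transition state, and partner B has taken up 0.20 e of charge at the transition state. At the carbonyl carbon the calculation has C8 with a charge of 0.28 e at the reactant end of the path and C8 with a charge of 0.14 e at the transition state. For the two bonds that break, the bond order of H6-C6 at the transition state, 0.47, and that of O1-H1, 0.42, are about the same. For the two bonds that form, the bond order of H6-C8 at the transition state, 0.47, and that of H1-O3, 0.45, are about the same. The two carbon-oxygen bonds show a C6-O1 bond order of 1.35 at the transition state and a C8-O3 bond order of 1.30. On average the four forming and breaking bonds stand at 52% of their change in bond order. The blind forecast that the transition state would be central holds: the saddle point is central.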